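What happens in `CC(C)(C)[C:2](=[CH2:4])[CH2:1][N+:3](C)(C)[O-:8]>>CC(C)(C)[C:2]([CH2:4][O:8][N:3](C)C)=[CH2:1]`, and how high is its barrier?

Start with the bonds to be made and broken: C4-O8 forms and C1-N3 breaks. As drawn, from left to right, this step is a [2,3]-Meisenheimer rearrangement of an allylic amine oxide. Now take the reactant atom by atom. C2 bears a tert-butyl group and two further carbons. One of these is C4, a terminal methylene joined to C2 by a double bond. The other is C1, a methylene carbon with single bonds to C2 and to N3. N3 carries a formal positive charge and bears two methyl groups, C1 and O8. O8 carries a formal negative charge and is bonded to N3 alone. Across the allyl unit, C2-C1 rises to a double bond and C4-C2 drops to a single bond. In the product, C1 is the terminal methylene, C4 bears O8, and N3 and O8 carry no formal charge.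

Electronic energies in the gas phase, barriers from the reactant at its lowest located minimum; both levels on geometries from B3LYP-D3(BJ)/def2-SVP. This step's barrier reads 14.3 kcal/mol at B3LYP-D3(BJ)/def2-SVP and 15.5 kcal/mol at B3LYP-D3(BJ)/def2-TZVP, a move by +1.2 kcal/mol. The class's own record, 33 steps computed alike: a median move of +2.4 kcal/mol, eight of ten from +1.1 kcal/mol to +3.2 kcal/mol: this step lies inside that span. The barrier at B3LYP-D3(BJ)/def2-TZVP of a next step computed alike is estimated by its barrier at B3LYP-D3(BJ)/def2-SVP with the class's median added, give or take 1.3 kcal/mol: the sum lay that near in eight of ten or more of the steps counted. This step's own barriers, 14.3 kcal/mol at B3LYP-D3(BJ)/def2-SVP and 15.5 kcal/mol at B3LYP-D3(BJ)/def2-TZVP, differ by 1.2 kcal/mol; adding the median gives 16.7 kcal/mol and leaves 1.2 kcal/mol: within the allowance. This step is one of the 33 steps counted. B3LYP-D3(BJ)/def2-TZVP puts this step's barrier too low: on the same geometries ωB97M-V/def2-TZVP gives 23.9 kcal/mol.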